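The question is how the two ring-opening paths of `CC(C)(C)O[C:6]1=[CH:8][C:9](=O)[C@@H:1]1C#N`, one ending at the Z-alkene and one at the E-alkene, compare in barrier.

The drawn reactant is a four-membered carbon ring. C1 is a stereocentre bearing the cyano group and a hydrogen. C6 carries the tert-butoxy group and is double-bonded to C8, which bears a hydrogen. C9 is the ring carbonyl carbon, joined to both C8 and C1.

Both paths make the same changes, written for the Z-alkene path as `CC(C)(C)O[C:6]1=[CH:8][C:9](=O)[C@@H:1]1C#N>>CC(C)(C)O/[C:6]([CH:8]=[C:9]=O)=[CH:1]\C#N`. C9-C1 breaks, C9-C8 rises to a double bond, C6-C1 rises to a double bond, and C8-C6 drops to a single bond. The paths end at `CC(C)(C)O/C(C=C=O)=C\C#N` and `CC(C)(C)O/C(C=C=O)=C/C#N`, the Z-alkene and the E-alkene. In the Z-alkene the cyano group stands cis to the tert-butoxy group, and in the E-alkene it stands cis to the ketene arm.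

The forecaster reasoned that the paths would differ in the sense of rotation at C1. The cyano group would turn inward, toward the ketene arm, on the E-alkene path and outward on the Z-alkene path. Inward rotation should let the empty orbital of the linear cyano group overlap with the electron-rich breaking bond, and that overlap should be stabilizing. The slim ketene fragment should leave room on the inward side. Outward rotation would bring the cyano group toward the tert-butoxy group, and that approach should raise the outward transition state slightly. The tert-butoxy group should also strengthen the inward interaction. The forecaster expected that the E-alkene path would have the lower barrier, and it guessed a figure for the gap.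

Unless something else is named, an energy here is an electronic energy at ωB97M-V/def2-TZVP on geometries from B3LYP-D3(BJ)/def2-SVP in the gas phase, and a barrier is counted from the minimum at the reactant end of the path. Turning to the two barriers, the blind forecast that the E-alkene path would have the lower barrier does not hold: the barrier in electronic energy above the minimum at the reactant end of the path at ωB97M-V/def2-TZVP//B3LYP-D3(BJ)/def2-SVP in the gas phase on the E-alkene path, 22.8 kcal/mol, is higher than that on the Z-alkene path, 20.6 kcal/mol. As for the size of the gap, the blind forecast of 1.5 kcal/mol for the gap by which the E-alkene path would lie below the other, both barriers taken in electronic energy above the minimum at the reactant end of the path at ωB97M-V/def2-TZVP//B3LYP-D3(BJ)/def2-SVP in the gas phase, came out 3.7 kcal/mol too large.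

In direct terms, the barrier in electronic energy above the minimum at the reactant end of the path at ωB97M-V/def2-TZVP//B3LYP-D3(BJ)/def2-SVP in the gas phase of the E-alkene path lies 2.2 kcal/mol above that of the Z-alkene path, and the Z-alkene path is favoured over the E-alkene path, of the paths computed.

The two transition states come next, and the bond to watch on both paths is C9-C1. The bond orders are of Wiberg's kind, in the IAO basis, at B3LYP-D3(BJ)/def2-SVP. Set side by side in the optimised structures, C9-C1 at the Z-alkene transition state, 2.16 Å, is shorter than that bond at the E-alkene transition state, 2.20 Å. Measured by bond order, the share of its change in bond order that C9-C1 has made at the Z-alkene transition state, 61%, and that at the E-alkene transition state, 63%, are about the same. On the position of the saddle point along the path, the transition state is late in both paths.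

From reactant to product, the reaction energy in electronic energy between the minima at the two ends of the path at ωB97M-V/def2-TZVP//B3LYP-D3(BJ)/def2-SVP in the gas phase on the Z-alkene path, 2.0 kcal/mol, and that on the E-alkene path, 2.2 kcal/mol, are about the same.

The calculation also yields a barrier on the Z-alkene path of 16.5 kcal/mol in electronic energy above the minimum at the reactant end of the path at B3LYP-D3(BJ)/def2-SVP in the gas phase. Beside it stands a barrier on the E-alkene path of 19.7 kcal/mol in electronic energy above the minimum at the reactant end of the path at B3LYP-D3(BJ)/def2-SVP in the gas phase.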